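The forecaster could see the drawn structures, the bonds that change, the level and medium that were asked for, and what it had to estimate. It could see no number of the calculation, no energy, no distance, no charge. The reaction it had before it reads `[CH:7]#[N+:4][CH2-:8].C[C:6](C1OCCO1)=[CH2:9]>>C[C@@:6]1(C2OCCO2)[CH2:8][N:4]=[CH:7][CH2:9]1`.

The step drawn here, read from left to right, is a 1,3-dipolar cycloaddition of a nitrile ylide to an alkene.

Partner A is `[CH:7]#[N+:4][CH2-:8]`, which bears N4, C7 and C8, and partner B is `[CH2:9]=[C:6](C)C1OCCO1`, which bears C6 and C9.

What do the drawn structures settle? Two bonds form, C7-C9 and C8-C6, and no bond breaks. The product is a five-membered ring with one carbon-nitrogen double bond. C6 carries a methyl group and a dioxolanyl group, while C9 is a plain methylene end.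

What would a reader of these structures make of them? The forecaster reasoned that a step forming new bonds and breaking none should be exothermic. It concluded that the transition state should be early, with the forming bonds still long. The forecaster argued that C8 would have to reach a carbon flanked by a methyl group and an acetal ring. It expected C8-C6 to stand much longer than C7-C9 at the transition state. The forecaster thought that partner A should bend easily, and it expected the approach to C6 to add to the barrier.

How long are the two forming bonds at the saddle point? The optimised structure has a C7-C9 distance of 2.39 Å at the transition state. The forecast of 2.25 Å for C7-C9 came out 0.14 Å too short, which counts as a hit. The same structure has a C8-C6 distance of 2.50 Å. The forecast of 2.75 Å for C8-C6 came out 0.25 Å too long. C8-C6 at the transition state, 2.50 Å, is longer than C7-C9, 2.39 Å. The finished ring has a C7-C9 distance of 1.51 Å at the product end of the path and a C8-C6 distance of 1.56 Å.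

Now the bonding at the same point. The charges are IAO charges and the bond orders are of Wiberg's kind, in the IAO basis, at B3LYP-D3(BJ)/def2-SVP. The forming bonds stand at a C7-C9 bond order of 0.27 at the transition state and a C8-C6 bond order of 0.22. C7-C9 has covered 26% of the way to its product bond order, and C8-C6 has covered 23% of the way to its product bond order. On average the two forming bonds stand at 24% of their change in bond order, with a synchronicity of 0.93 at the transition state. At the transition state, C7-C9 and C8-C6 are about equally far along. The bonds already present in the partners show a C9-C6 bond order of 1.64 at the transition state and an N4-C8 bond order of 1.47. On where this saddle point lies along the path: the blind forecast that the transition state would be early holds: this is an early transition state. The path has a single stage.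

Has charge moved between the partners by this point? Partner A has given up 0.10 e of charge at the transition state, and partner B has taken up 0.10 e of charge at the transition state. Which pair of frontier orbitals stands closer? The gap from the HOMO of partner B to the LUMO of partner A at B3LYP-D3(BJ)/def2-SVP, 6.6 eV, is larger than the gap from the HOMO of partner A to the LUMO of partner B at B3LYP-D3(BJ)/def2-SVP, 5.9 eV.

What does it cost to bring the two partners into shape, and what comes back from their contact? Unless something else is named, barriers are counted from the separated molecules and given in electronic energy with zero-point energy, in the gas phase, at ωB97M-V/def2-TZVP//B3LYP-D3(BJ)/def2-SVP. The electronic distortion energy of partner A at B3LYP-D3(BJ)/def2-SVP in the gas phase, 10.7 kcal/mol, is larger than that of partner B, 6.2 kcal/mol. The 10.7 kcal/mol of electronic energy to distort partner A, the 6.2 kcal/mol of electronic energy to distort partner B and the electronic interaction energy of -12.7 kcal/mol between them add up to the barrier of 4.2 kcal/mol in electronic energy above the separated molecules at B3LYP-D3(BJ)/def2-SVP in the gas phase.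

Does a surrounding medium change this climb? Going from the gas phase to the SMD (solvation model based on density) continuum model of toluene at B3LYP-D3(BJ)/def2-SVP, in electronic energy, raises the barrier, counted from the separated molecules, by 1.2 kcal/mol. For a second medium, going from the gas phase to the SMD (solvation model based on density) continuum model of acetonitrile at B3LYP-D3(BJ)/def2-SVP, in electronic energy, raises the barrier, counted from the separated molecules, by 2.4 kcal/mol.

What does the whole step give back, once the ring is closed? The calculation has a -71.2 kcal/mol reaction energy in electronic energy with zero-point energy between the separate, relaxed molecules of the two sides at ωB97M-V/def2-TZVP//B3LYP-D3(BJ)/def2-SVP in the gas phase.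

The remaining question is the height of the barrier, read across the functionals. The barrier in electronic energy with zero-point energy above the separated molecules in the gas phase, always with the saddle point and the minima on both sides as optimised at B3LYP-D3(BJ)/def2-SVP, comes to 5.5 kcal/mol at B3LYP-D3(BJ)/def2-SVP, 5.5 kcal/mol at M06-2X/6-31G(d), 4.6 kcal/mol at PBE0-D3(BJ)/def2-SVP, 6.5 kcal/mol at PBE0-D3(BJ)/def2-TZVP and 8.7 kcal/mol at ωB97M-V/def2-TZVP. The blind forecast of 9.0 kcal/mol for the barrier in electronic energy with zero-point energy above the separated molecules at ωB97M-V/def2-TZVP//B3LYP-D3(BJ)/def2-SVP in the gas phase came out 0.3 kcal/mol too high, which counts as a hit.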